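`Fc1ccccc1/[CH:4]=[S+:7]/[O-:1].CS[CH:2]=[CH2:6]>>CS[C@H:2]1[O:1][S:7][C@H:4](c2ccccc2F)[CH2:6]1`

`Fc1cccc(/[CH:4]=[S+:7]/[O-:1])c1.CS[CH:2]=[CH2:6]>>CS[C@H:2]1[O:1][S:7][C@H:4](c2cccc(F)c2)[CH2:6]1`

Taken from left to right as drawn, each of the two reactions is a 1,3-dipolar cycloaddition of a sulfine (a thiocarbonyl oxide) to an alkene.

One change separates the two structures: where the fluorine stands on the phenyl ring. In the 2-fluorophenyl member, the ring carbon bearing fluorine is the direct neighbour of the ring carbon bonded to C4; in the 3-fluorophenyl member, one ring carbon lies between those two. Each left-hand side holds two molecules. One is the sulfine: C4 is double-bonded to S7, and O1 hangs on S7, with the positive formal charge on S7 and the negative one on O1. The other is the alkene, C6 double-bonded to C2, with a methylthio group on C2. Each right-hand side holds one molecule, a five-membered ring of C2, O1, S7, C4 and C6, with no formal charges left. Two bonds are new on this side: C4-C6 and O1-C2. C4-S7 drops to a single bond, and C6-C2 drops to a single bond too, so neither pair of atoms comes apart in the drawing. On both sides of both reactions the fluorophenyl group sits directly on C4, one of the atoms whose bonds change, with the fluorine out on the ring, off those atoms.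

Reactants and products keep their gas-phase structures, and the solvent model is applied to these in a single-point calculation; lower means more negative or less positive, and a lower member is named only where the two differ by more than 1.0 kcal/mol; neither the kind of energy nor the level changes: each number is an electronic reaction energy at B3LYP-D3(BJ)/def2-SVP; both reaction energies are defined alike: the difference between the separate, relaxed molecules of the two sides, with the left-hand side subtracted.

In the gas phase, -43.7 kcal/mol is computed as the reaction energy of the 2-fluorophenyl member, -44.5 kcal/mol as that of the 3-fluorophenyl member; with a difference of 0.8 kcal/mol no lower member is named.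

The reaction energies in a conductor-like polarizable continuum model of acetonitrile are -40.2 kcal/mol (the 2-fluorophenyl member) and -41.3 kcal/mol (the 3-fluorophenyl member): the 3-fluorophenyl member is lower in reaction energy by 1.1 kcal/mol.

Subtracting the 2-fluorophenyl member's reaction energy from the 3-fluorophenyl member's gives the energy of a formal exchange: the 3-fluorophenyl member's reaction forwards, the 2-fluorophenyl member's backwards.

The shifts from the gas phase to the conductor-like model of acetonitrile are +3.5 kcal/mol (the 2-fluorophenyl member) and +3.2 kcal/mol (the 3-fluorophenyl member): the difference goes from -0.8 kcal/mol to -1.1 kcal/mol, a change of 0.3 kcal/mol.

In this class, where 480 pairs of 376 reactions are counted, by size, reaction energies shift by 3.4 kcal/mol in the median and differences change by 0.6 kcal/mol; eight in ten differences change by no more than 1.1 kcal/mol; a lower member can be named in the gas phase in 374 pairs: in the conductor-like model of acetonitrile the same member is lower in 338, the other in none, and the call is too close in 36; the pairs counted for the class include this pair.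

In the case of one more pair from this class, no correction is applied: the difference in the gas phase is taken over in the conductor-like model of acetonitrile, and eight times out of ten that misses by 1.1 kcal/mol or less; the lower member stays the lower in 338 of 374 pairs that can be ranked; single reaction energies are shifted at least twice as much, 3.4 kcal/mol against 0.6 kcal/mol in the median; whether the continuum model is right in itself, these counts do not say.

In this pair the difference changes by 0.3 kcal/mol, within the rule's 1.1 kcal/mol; and a ranking is possible in the conductor-like model of acetonitrile (the 3-fluorophenyl member lower) but not in the gas phase.

How often such an estimate holds was counted on some computed cases of the class; for further cases it may hold less often.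

The def2-SVP basis is too small for the bonds of oxidised sulfur. The gas-phase reaction energies are better taken from ωB97M-V/def2-TZVP, which on the same geometries gives -36.6 kcal/mol for the 2-fluorophenyl member and -37.7 kcal/mol for the 3-fluorophenyl member.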